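Faced with `C[Si](C)(C)C[N:7]=[N+:2]=[N-:4].C[C:9]1=[CH:3]C1>>C[Si](C)(C)C[N:7]1[N:2]=[N:4][C@@:9]2(C)C[C@@H:3]12`, the forecaster reasoned that two unsymmetrical partners would give two forming bonds of different length at the transition state.

The step drawn here, read from left to right, is a 1,3-dipolar cycloaddition of an azide to an alkene.

Partner A is `C[Si](C)(C)C[N:7]=[N+:2]=[N-:4]`, which bears N2, N4 and N7, and partner B is `C[C:9]1=[CH:3]C1`, which bears C3 and C9. As drawn, N2 is the central nitrogen, bonded to N7 and N4, with a positive formal charge on N2 and a negative one on N4. N7 carries the trimethylsilylmethyl group. In partner B, C3 and C9 share the double bond of a three-membered ring closed by a methylene carbon, and C9 carries a methyl group while C3 carries a hydrogen. N7-C3 and N4-C9 are the new bonds, and they form in the same step. The product holds a five-membered ring of N7, N2, N4, C9 and C3, fused to the three-membered ring at C3-C9, which drops to a single bond, as does N7-N2.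

The forecaster reasoned that the methyl group would push electron density toward the double bond and, probably mistakenly, that it would leave C3 the electron-poorer end, when a methyl group on C9 should make C3 the electron-richer one. It mistook N4 for the nucleophilic end of the azide and N7 for the electrophilic end, when the substituted nitrogen N7 is the nucleophilic one and N4 the electrophilic one. The forecaster concluded that this supposed electronic match would pair N4 with C9 and N7 with C3, which is mistaken, as its own premises would pair N4 with C3 and N7 with C9. The forecaster mistakenly judged that the large group on N7 and the methyl group on C9 would partly oppose the drawn pairing, which in fact keeps those two groups apart. With only a hydrogen on C3, the N7-C3 contact should be the shorter forming bond. The methyl group should shield C9, and N4-C9 should be the longer one. The forecaster pictured the double bond in the three-membered ring as already distorted toward the geometry it needs. That should put the barrier from the complex below that of an ordinary alkyl azide adding to an ordinary alkene. The forecaster concluded that the transition state would be early, with both forming bonds still long.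

The optimised saddle point has N7-C3 at 2.23 Å at the transition state. The forecast of 2.15 Å for N7-C3 is 0.08 Å shorter than the calculated value and counts as a hit. At the methyl-bearing carbon the same structure has N4-C9 at 2.27 Å. The forecast of 2.35 Å for N4-C9 is 0.08 Å longer than the calculated value and counts as a hit. Side by side, N7-C3 at the transition state, 2.23 Å, is shorter than N4-C9, 2.27 Å. The product carries N7-C3 at 1.43 Å at the product end of the path and N4-C9 at 1.45 Å.

How far have the bonds come at the saddle point? The bond orders are of Wiberg's kind, in the IAO basis and the charges are IAO charges, at B3LYP-D3(BJ)/def2-SVP. The calculation shows a bond order of 0.25 for N7-C3 at the transition state and a bond order of 0.25 for N4-C9. The bonds inherited from the partners appear as a bond order of 1.48 for N7-N2, a bond order of 2.11 for N2-N4 and a bond order of 1.59 for C3-C9. N7-C3 has made 25% of its change in bond order, and N4-C9 has made 24% of its change in bond order. The structure carries a synchronicity of 0.97 at the transition state. The path has a single stage. As to its place on that path, the blind forecast that the transition state would be early holds: this is an early transition state.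

Among the frontier orbitals, the gap from the HOMO of partner A to the LUMO of partner B at B3LYP-D3(BJ)/def2-SVP, 7.0 eV, is larger than the gap from the HOMO of partner B to the LUMO of partner A at B3LYP-D3(BJ)/def2-SVP, 5.9 eV.

The cost of reaching this geometry comes next. Unless something else is named, an energy here is an electronic energy at ωB97M-V/def2-TZVP on geometries from B3LYP-D3(BJ)/def2-SVP in the gas phase and a barrier is counted from the complex of the two partners. Between the two ends of the path lies a -53.6 kcal/mol reaction energy between the minima at the two ends of the path, in electronic energy at ωB97M-V/def2-TZVP//B3LYP-D3(BJ)/def2-SVP in the gas phase. For the deformation of the partners, the electronic distortion energy of partner A at B3LYP-D3(BJ)/def2-SVP in the gas phase, 16.0 kcal/mol, is larger than that of partner B, 6.0 kcal/mol. Against this stands an electronic interaction energy of -12.2 kcal/mol between the two distorted partners at the transition state at B3LYP-D3(BJ)/def2-SVP in the gas phase. The 16.0 kcal/mol of electronic energy to distort partner A, the 6.0 kcal/mol of electronic energy to distort partner B and the electronic interaction energy of -12.2 kcal/mol between them add up to the barrier of 9.8 kcal/mol in electronic energy above the separated molecules at B3LYP-D3(BJ)/def2-SVP in the gas phase. For the climb from the complex, the calculation arrives at a barrier of 18.9 kcal/mol above the complex of the two partners, in electronic energy at ωB97M-V/def2-TZVP//B3LYP-D3(BJ)/def2-SVP in the gas phase. The blind forecast of 13.0 kcal/mol for the barrier in electronic energy above the complex of the two partners at ωB97M-V/def2-TZVP//B3LYP-D3(BJ)/def2-SVP in the gas phase lies 5.9 kcal/mol under the calculated value.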